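What has to happen to the bonds in `C1C[N+:1]([O-:4])=[CH:5]C1.COC[C:6]#[N:2]>>COC[C:6]1=[N:2][C@H:5]2CCC[N:1]2[O:4]1`, and how far does the barrier of this step depend on the kind of calculation behind it?

The step drawn here, read from left to right, is a 1,3-dipolar cycloaddition of a nitrone to a nitrile.

Two bonds have to be made, C5-N2 and O4-C6, and no bond on the drawing breaks outright. Two others change their drawn order: C5-N1 drops to a single bond, and N2-C6 drops to a double bond.

Now let us see where those atoms sit. In the nitrone `[O-:4][N+:1]1=[CH:5]CCC1`, N1 and C5 are members of a five-membered ring whose other three atoms are methylene carbons. N1 carries the formal positive charge and holds O4, which carries the formal negative charge. C5 is double-bonded to N1 and bears a single hydrogen. In the nitrile `COC[C:6]#[N:2]`, C6 and N2 are joined by the triple bond. N2 is the terminal atom and has no other neighbour, while C6 bears a methylene carbon that leads on to the methoxy group.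

At the saddle point the reacting atoms form a ring of five atoms: N1, O4, C6, N2 and C5.

The product `COC[C:6]1=[N:2][C@H:5]2CCC[N:1]2[O:4]1` has a new five-membered ring, which shares the C5-N1 bond with the original ring. C5 now bears N2 beside its hydrogen and is drawn as a stereocentre, C6 bears O4 and the methoxymethyl group, and N1 and O4 carry no formal charge.

Gas phase, electronic energies, barriers from the separated molecules; the geometries come from B3LYP-D3(BJ)/def2-SVP. 6.5 kcal/mol at B3LYP-D3(BJ)/def2-SVP, 11.2 kcal/mol at B3LYP-D3(BJ)/def2-TZVP: this step's barrier moves by +4.7 kcal/mol between the two. Among the 36 steps of its class computed alike the median move is +4.7 kcal/mol; between +4.1 kcal/mol and +5.8 kcal/mol lie eight of ten: this step lies inside that span. A next step of this class computed alike: its barrier at B3LYP-D3(BJ)/def2-SVP plus the class's median, give or take 1.1 kcal/mol, is what to expect at B3LYP-D3(BJ)/def2-TZVP: it held in eight of ten or more of these steps. For this step too the sum came within the allowance: 11.2 kcal/mol, 0.0 kcal/mol from its barrier at B3LYP-D3(BJ)/def2-TZVP; taken as it is, the barrier at B3LYP-D3(BJ)/def2-SVP misses that at B3LYP-D3(BJ)/def2-TZVP by 4.7 kcal/mol; this step is itself among the 36 steps counted.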